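Groups on the reacting atoms, straight off the drawing of `C[C:6](C)=[N+:9]=[N-:1].CC(=O)[C:7](C)=[CH2:4]>>CC(=O)[C@:7]1(C)[N:1]=[N:9][C:6](C)(C)[CH2:4]1`: two methyl groups on C6 of the diazo compound; a methyl group and an acetyl group on C7 of the alkene; two hydrogens on C4, the methylene end of that alkene. As drawn, from left to right, this step is a 1,3-dipolar cycloaddition of a diazo compound to an alkene.

The diazo compound is a chain of three atoms, with C6 at one end, N9 in the middle and N1 at the other end. As drawn, N9 carries a formal positive charge and N1 a formal negative charge, and C6-N9 and N9-N1 are both double bonds. C6 carries no hydrogen, and neither does C7. In the alkene the double bond runs between C4 and C7, and the carbonyl carbon of the acetyl group is bonded directly to C7.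

Two bonds form. C6-C4 is a new bond between the carbon end of the diazo compound and the methylene end of the alkene. N1-C7 is a new bond between the terminal nitrogen and the substituted alkene carbon. C6-N9 drops to a single bond, and C4-C7 drops to a single bond. N9-N1 is drawn double on both sides of the arrow. The product is neutral at every atom, with a new five-membered ring made of C7, N1, N9, C6 and C4: C6 bears its two methyl groups, C7 its methyl and acetyl groups, and C4 is a ring methylene between them.

At the saddle point the reacting atoms form a ring of five atoms, and the carbonyl of the acetyl group is s-cis to the reacting C4-C7 double bond.

Geometries from B3LYP-D3(BJ)/def2-SVP; on them electronic energies in the gas phase, barriers from the complex of the two partners. The two molecules first bind to a complex that lies 7.1 kcal/mol below them at B3LYP-D3(BJ)/def2-SVP; from the separated molecules the saddle point stands at 1.8 kcal/mol: the barriers here count from the complex, where the climb starts. The depth of the complex is no sharp number here: in a double-zeta basis close partners borrow each other's basis functions, and that lowers both the complex and the transition state by a few kcal/mol against the separated molecules. Between B3LYP-D3(BJ)/def2-SVP and ωB97M-V/def2-TZVP this step's barrier moves by +1.7 kcal/mol: from 8.9 kcal/mol to 10.6 kcal/mol. In its class, 674 steps computed alike, the same change comes to +2.0 kcal/mol in the median and to between +1.0 kcal/mol and +3.0 kcal/mol in eight of ten: this step lies inside that span. For a next step of this class computed alike: add the class's median to the barrier at B3LYP-D3(BJ)/def2-SVP and allow for 1.0 kcal/mol: in eight of ten or more of these steps the sum lay that near the barrier at ωB97M-V/def2-TZVP. On this step itself 8.9 kcal/mol with the median added gives 10.9 kcal/mol, 0.3 kcal/mol from the 10.6 kcal/mol at ωB97M-V/def2-TZVP: within that allowance; with nothing added the two barriers lie 1.7 kcal/mol apart; this step is one of the 674 steps counted.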